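Start with the bonds that have to be made and broken, in `Fc1ccccc1[C@@H:4]1[CH:1]=[C:5](C(F)(F)F)[O:6]1>>Fc1ccccc1/[CH:4]=[CH:1]/[C:5](C(F)(F)F)=[O:6]`. O6-C4 breaks. Beside it, C1-C4 rises to a double bond and O6-C5 rises to a double bond, while C5-C1 drops to a single bond. The reactant holds a four-membered ring with one oxygen in it. The fluorophenyl ring stands on C4 and the trifluoromethyl group on C5. In the product that four-membered ring is gone, and an open chain carries a carbonyl group at C5.

As drawn, from left to right, this step is a four-electron ring opening of a 2H-oxete.

What has to be known about this step? How high is the saddle point between the two structures? From which point is that height counted? And what becomes of the height when the energy is taken at another level on the same geometries? A barrier is a difference between two points, and both points need a name. For this step, energies are given in electronic energy at ωB97M-V/def2-TZVP//B3LYP-D3(BJ)/def2-SVP in the gas phase and a barrier is counted from the reactant at its lowest located minimum, unless something else is named.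

With that settled, the climb to the saddle point comes out as a barrier of 19.8 kcal/mol above the reactant at its lowest located minimum, in electronic energy at ωB97M-V/def2-TZVP//B3LYP-D3(BJ)/def2-SVP in the gas phase.

Now the lower end of the count. The path has a minimum of its own at the reactant end, and a careful reader wants the height from that point as well. That start gives a barrier of 19.8 kcal/mol above the minimum at the reactant end of the path, in electronic energy at ωB97M-V/def2-TZVP//B3LYP-D3(BJ)/def2-SVP in the gas phase.

Next comes the level, with every structure held as it is. What does each level give for the one saddle point? Keeping the structures of the saddle point and of the minima on both sides as B3LYP-D3(BJ)/def2-SVP gave them, the barrier in electronic energy above the reactant at its lowest located minimum in the gas phase is 15.6 kcal/mol at B3LYP-D3(BJ)/def2-SVP, 14.4 kcal/mol at B3LYP-D3(BJ)/6-31G(d), 23.0 kcal/mol at M06-2X/6-31G(d), 22.1 kcal/mol at M06-2X/def2-TZVP and 19.8 kcal/mol at ωB97M-V/def2-TZVP.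

Each of these figures can also be set against the level that produced the geometries, and three such moves can be checked one at a time. For the first of them, going from B3LYP-D3(BJ)/def2-SVP to B3LYP-D3(BJ)/6-31G(d)//B3LYP-D3(BJ)/def2-SVP, in electronic energy in the gas phase, lowers the barrier, counted from the reactant at its lowest located minimum, by 1.2 kcal/mol. For the second, going from B3LYP-D3(BJ)/def2-SVP to M06-2X/6-31G(d)//B3LYP-D3(BJ)/def2-SVP, in electronic energy in the gas phase, raises the barrier, counted from the reactant at its lowest located minimum, by 7.4 kcal/mol. For the third, going from B3LYP-D3(BJ)/def2-SVP to M06-2X/def2-TZVP//B3LYP-D3(BJ)/def2-SVP, in electronic energy in the gas phase, raises the barrier, counted from the reactant at its lowest located minimum, by 6.5 kcal/mol.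

One question remains: where does the step lead, once the open chain has formed? The step ends with a reaction energy of -26.9 kcal/mol between the minima at the two ends of the path, in electronic energy at ωB97M-V/def2-TZVP//B3LYP-D3(BJ)/def2-SVP in the gas phase. The calculation also has a reaction energy of -32.7 kcal/mol between the minima at the two ends of the path, in electronic energy at B3LYP-D3(BJ)/def2-SVP in the gas phase.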